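I begin with the drawing: `CO[c:4]1[cH:6][cH:2]o[cH:8]1.CCOC(=O)C[CH:1]=[O:7]>>CCOC(=O)C[C@@H:1]1[C@H:8]2O[C@H:2]([CH:6]=[C:4]2OC)[O:7]1`. A methoxy group sits on C4 of the five-membered ring. C8 is bonded to C4 and to the ring oxygen. C2 is bonded to that same oxygen and to C6. On the other partner, the aldehyde carbon C1 carries a methylene group that leads to the ester group, and O7 is the aldehyde oxygen.

Now the bonds. C8-C1 forms. C2-O7 forms. C1-O7 drops to a single bond. C4-C6 rises to a double bond. C8-C4 and C6-C2 each drop to a single bond. At the transition state the reacting atoms form a ring of six atoms, and the shape is endo.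

The step drawn here, read from left to right, is a hetero-Diels-Alder reaction of a diene with a heterodienophile.

The forecaster reasoned that the methoxy group would make the ring electron rich. It reasoned that the aldehyde carbon would be electrophilic. The forecaster argued that the step would still have to pay for the ring's lost stabilisation and for the carbon-oxygen pi bond. The forecaster expected the product to lie below the reactants. Two weaker single bonds replacing the aldehyde's strong pi bond, with one of the ring's pi bonds also lost, should shrink that gain. The enol ether in the product should recover some energy.

I need energies now. What follows is electronic energy at ωB97M-V/def2-TZVP on geometries from B3LYP-D3(BJ)/def2-SVP in the gas phase, with each barrier counted from the separated molecules, wherever nothing else is named. I start with the bare climb, a barrier of 15.4 kcal/mol at ωB97M-V/def2-TZVP//B3LYP-D3(BJ)/def2-SVP in the gas phase, in electronic energy, above the separated molecules. The blind forecast of 23.0 kcal/mol for the barrier in electronic energy above the separated molecules at ωB97M-V/def2-TZVP//B3LYP-D3(BJ)/def2-SVP in the gas phase turned out 7.6 kcal/mol too high.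

I go through the kinds of energy one at a time. With zero-point energy I get a barrier of 17.4 kcal/mol at ωB97M-V/def2-TZVP//B3LYP-D3(BJ)/def2-SVP in the gas phase, in electronic energy with zero-point energy, above the separated molecules. As enthalpy I write a barrier of 16.5 kcal/mol at ωB97M-V/def2-TZVP//B3LYP-D3(BJ)/def2-SVP in the gas phase, in enthalpy, above the separated molecules. Free energy comes next, as a barrier of 32.0 kcal/mol at ωB97M-V/def2-TZVP//B3LYP-D3(BJ)/def2-SVP in the gas phase, in free energy (harmonic, 1 atm), above the separated molecules. Treating the low modes brings a barrier of 32.3 kcal/mol at ωB97M-V/def2-TZVP//B3LYP-D3(BJ)/def2-SVP in the gas phase, in free energy (low modes after Grimme, 1 atm), above the separated molecules.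

The standard state of a free energy names the reference amount of each species: a fixed pressure for a gas, a fixed concentration for dissolved molecules. I switch to the concentration and note a barrier of 30.1 kcal/mol at ωB97M-V/def2-TZVP//B3LYP-D3(BJ)/def2-SVP in the gas phase, in free energy (harmonic, 1 M), above the separated molecules. The low-mode treatment then stands at a barrier of 30.4 kcal/mol at ωB97M-V/def2-TZVP//B3LYP-D3(BJ)/def2-SVP in the gas phase, in free energy (low modes after Grimme, 1 M), above the separated molecules.

Next I keep the geometries and change the method. On the geometries optimised at B3LYP-D3(BJ)/def2-SVP, the saddle point's and those of the minima on both sides, the barrier in electronic energy above the separated molecules in the gas phase comes to 13.1 kcal/mol at B3LYP-D3(BJ)/def2-SVP, 15.1 kcal/mol at M06-2X/6-311+G(d,p), 16.8 kcal/mol at M06-2X/def2-TZVP, 14.5 kcal/mol at ωB97X-D/def2-SVP and 15.4 kcal/mol at ωB97M-V/def2-TZVP. I measure each against the geometry's own method. With B3LYP-D3(BJ)/def2-SVP as the reference, M06-2X/6-311+G(d,p)//B3LYP-D3(BJ)/def2-SVP gives a barrier, counted from the separated molecules, that is 2.0 kcal/mol higher, in electronic energy in the gas phase. With B3LYP-D3(BJ)/def2-SVP as the reference, M06-2X/def2-TZVP//B3LYP-D3(BJ)/def2-SVP gives a barrier, counted from the separated molecules, that is 3.7 kcal/mol higher, in electronic energy in the gas phase. With B3LYP-D3(BJ)/def2-SVP as the reference, ωB97X-D/def2-SVP//B3LYP-D3(BJ)/def2-SVP gives a barrier, counted from the separated molecules, that is 1.4 kcal/mol higher, in electronic energy in the gas phase.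

Last, I ask where the step leads. The geometry's own method gives a reaction energy of 5.2 kcal/mol at B3LYP-D3(BJ)/def2-SVP in the gas phase, in electronic energy, between the minima at the two ends of the path. The calculation also has a reaction energy of -2.0 kcal/mol at ωB97M-V/def2-TZVP//B3LYP-D3(BJ)/def2-SVP in the gas phase, in electronic energy, between the minima at the two ends of the path. I close with a reaction energy of -7.7 kcal/mol at ωB97M-V/def2-TZVP//B3LYP-D3(BJ)/def2-SVP in the gas phase, in electronic energy, between the separate, relaxed molecules of the two sides. The blind forecast of -7.0 kcal/mol for the reaction energy in electronic energy between the separate, relaxed molecules of the two sides at ωB97M-V/def2-TZVP//B3LYP-D3(BJ)/def2-SVP in the gas phase turned out 0.7 kcal/mol too high, which counts as a hit.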